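`[H]/N=[C:3](\C/[N:6]=[N:7]/N)[NH2:8]`

A: Start with the ring in which the bonds change: at the saddle point the reacting atoms C3, N6, N7 and N8 form a ring of four atoms.

B: Show me the step as drawn.

A: `[H]/N=[C:3](\C/[N:6]=[N:7]/N)[NH2:8]>>[H]/N=[C:3]1\C[N:6]1[N:7](N)[NH2:8]`. In the reactant `[H]/N=[C:3](\C/[N:6]=[N:7]/N)[NH2:8]`, C3 carries an imine nitrogen, the amino group N8 and a methylene group. That methylene leads on to N6, which is doubly bonded to N7, and N7 bears a terminal amino group.

B: Which bonds have to change?

A: Four. C3-N6 forms, and with the methylene bridge already joining these atoms, the product `[H]/N=[C:3]1\C[N:6]1[N:7](N)[NH2:8]` has a ring of three atoms. C3-N8 breaks. N8-N7 forms, so the amino group moves from carbon to nitrogen. N7-N6 drops to a single bond.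

B: So N7 ends with three nitrogen neighbours: N6, N8 and its original amino group. The imine on C3 stays as drawn?

A: Yes, it stands outside the small ring in the product.

B: Then the questions. How high is the climb to this saddle point? And how does the number move when other levels are applied to the same stationary points?

A: The convention comes before any number: the level is B3LYP-D3(BJ)/def2-SVP in the gas phase and the energies are given in electronic energy, unless something else is named; a barrier is counted from the minimum at the reactant end of the path. The other levels are single points on the saddle point and the minima found there.

B: Go on, one level after another.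

A: For the climb the calculation gives a barrier of 103.7 kcal/mol in electronic energy above the minimum at the reactant end of the path at B3LYP-D3(BJ)/def2-SVP in the gas phase. Leaving out the dispersion term, it gives a barrier of 104.2 kcal/mol in electronic energy above the minimum at the reactant end of the path at B3LYP/def2-SVP//B3LYP-D3(BJ)/def2-SVP in the gas phase. Next comes a barrier of 101.1 kcal/mol in electronic energy above the minimum at the reactant end of the path at M06-2X/def2-TZVP//B3LYP-D3(BJ)/def2-SVP in the gas phase. The fourth calculation gives a barrier of 100.7 kcal/mol in electronic energy above the minimum at the reactant end of the path at ωB97M-V/def2-TZVP//B3LYP-D3(BJ)/def2-SVP in the gas phase.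

B: And where does the product minimum lie against the reactant minimum?

A: The calculation gives a 66.4 kcal/mol reaction energy in electronic energy between the minima at the two ends of the path at B3LYP-D3(BJ)/def2-SVP in the gas phase. In the same order of levels there is a 66.8 kcal/mol reaction energy in electronic energy between the minima at the two ends of the path at B3LYP/def2-SVP//B3LYP-D3(BJ)/def2-SVP in the gas phase. Then comes a 62.6 kcal/mol reaction energy in electronic energy between the minima at the two ends of the path at M06-2X/def2-TZVP//B3LYP-D3(BJ)/def2-SVP in the gas phase. The series closes with a 65.1 kcal/mol reaction energy in electronic energy between the minima at the two ends of the path at ωB97M-V/def2-TZVP//B3LYP-D3(BJ)/def2-SVP in the gas phase.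

B: Now the shifts of the barrier against the geometry's own level, same order.

A: According to the calculation, going from B3LYP-D3(BJ)/def2-SVP to B3LYP/def2-SVP//B3LYP-D3(BJ)/def2-SVP, in electronic energy in the gas phase, moves the barrier, counted from the minimum at the reactant end of the path, by 0.5 kcal/mol, which counts as about the same.

B: And the two others?

A: In turn, going from B3LYP-D3(BJ)/def2-SVP to M06-2X/def2-TZVP//B3LYP-D3(BJ)/def2-SVP, in electronic energy in the gas phase, lowers the barrier, counted from the minimum at the reactant end of the path, by 2.7 kcal/mol. Finally, going from B3LYP-D3(BJ)/def2-SVP to ωB97M-V/def2-TZVP//B3LYP-D3(BJ)/def2-SVP, in electronic energy in the gas phase, lowers the barrier, counted from the minimum at the reactant end of the path, by 3.0 kcal/mol.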